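Start with me at the reactant end of the path, where you have two molecules on the board: `N#CN=C=NC#N` and `CC(=O)O`. Here is the whole step, with labels on the reacting atoms: `N#C[N:5]=[C:7]=[N:6]C#N.C[C:9](=[O:8])[OH:4]>>C[C:9]([O:8]/[C:7]([NH:5]C#N)=[N:6]\C#N)=[O:4]`. The step drawn here, read from left to right, is an addition of a carboxylic acid to a carbodiimide over a ring of six, giving the O-acylisourea.

Read the left-hand side slowly. In the carbodiimide you see C7 in the middle, with a double bond to N5 on one side and a double bond to N6 on the other, and each of these two nitrogens carries a cyano group. In the acid, C9 bears the methyl group, a double bond to O8 and a single bond to O4, and O4 holds H4. Now read the right-hand side. O8 is joined to C7, the former H4 sits on N5, and C9 is double-bonded to O4. So you can write down what must happen: C7-O8 forms, N5-H4 forms, O4-H4 breaks. The drawing asks for more. N5-C7 drops to a single bond, O8-C9 drops to a single bond, and C9-O4 rises to a double bond.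

Two things are open now: how high the climb is, and in what order the bonds change. For the energies, what follows is electronic energy at B3LYP-D3(BJ)/def2-SVP in the gas phase wherever nothing else is named, with each barrier counted from the complex of the two partners. For the bonds, bond orders are Wiberg bond orders in the IAO basis and charges are IAO charges.

Now walk along the path with your eye on the atoms C7, O8, N5 and H4: 26% into the stretch of the path in which the bonds change, the electronic energy at B3LYP-D3(BJ)/def2-SVP in the gas phase stands at 13.0 kcal/mol above the complex of the two partners; N5-H4 is 1.77 Å long (bond order 0.11), C7-O8 is 2.05 Å long (0.23), O4-H4 is 0.99 Å long (0.73).

Where does the transition state lie? The transition state lies at 38% of the stretch of the path in which the bonds change. How high does it stand? In the calculation the climb comes out as a 13.3 kcal/mol barrier in electronic energy above the complex of the two partners at B3LYP-D3(BJ)/def2-SVP in the gas phase. Beside that value stands a 12.6 kcal/mol barrier in electronic energy above the complex of the two partners at ωB97M-V/def2-TZVP//B3LYP-D3(BJ)/def2-SVP in the gas phase.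

Is the transition state early or late? Early or late is judged here by the bond orders: on average the three forming and breaking bonds have come 19% of their way at the transition state (early under 40%, late over 60%), which makes it early; the place on the way, in per cent of the stretch, is a second measure. Which has come further at that point, C7-O8 or O4-H4? C7-O8 is further along than O4-H4 at the transition state.

Do the bonds change together or one after the other? Along the path C7-O8 changes before O4-H4. Put a place on each of the two: C7-O8 has made half of its change by 55% of the stretch of the path in which the bonds change, and O4-H4 has made half of its change by 74% of that stretch. The path has a single stage.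

Now go on to H4, the atom that passes from O4 to N5: 75% into the stretch of the path in which the bonds change, the electronic energy at B3LYP-D3(BJ)/def2-SVP in the gas phase stands at 5.7 kcal/mol above the complex of the two partners; N5-H4 is 1.28 Å long (bond order 0.47), C7-O8 is 1.54 Å long (0.78), O4-H4 is 1.24 Å long (0.38). From the point at 75% of that stretch the energy has 16.5 kcal/mol yet to fall to the minimum at the product end of the path. The calculation gives a reaction energy in electronic energy between the minima at the two ends of the path at B3LYP-D3(BJ)/def2-SVP in the gas phase that comes to -10.8 kcal/mol.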